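Start with the bonds that have to be made and broken in `C[C:3]#[N+:6][N-:4]/[CH:8]=[N:9]/c1cc(F)cc(F)c1>>C[c:3]1[n:6][n:4][cH:8][n:9]1-c1cc(F)cc(F)c1`: C3-N9 is the new bond, and no bond breaks outright. Now look at what surrounds it. C3-N6 is drawn as a triple bond on the left, C8-N9 is drawn as a double bond there, and N4-C8 gains double-bond character. The plus charge on N6 and the minus charge on N4 stand only on the left. The product on the right carries a five-membered ring and no formal charges.

As drawn, from left to right, this step is a ring closure of an N-imidoyl nitrile imine to a 4H-1,2,4-triazole.

So what do you want to know? How high is the climb to the saddle point, and where does the step end? And when somebody tells you "the barrier", which number do they mean? One saddle point can be quoted as several numbers, all correct, so let us fix our reference. What follows is electronic energy at ωB97M-V/def2-TZVP on geometries from B3LYP-D3(BJ)/def2-SVP in the gas phase, with each barrier counted from the reactant at its lowest located minimum, wherever nothing else is named. On that footing, the step has a barrier of 4.9 kcal/mol in electronic energy above the reactant at its lowest located minimum at ωB97M-V/def2-TZVP//B3LYP-D3(BJ)/def2-SVP in the gas phase.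

Now walk through the kinds of energy. Bring in zero-point energy and you read a barrier of 4.3 kcal/mol in electronic energy with zero-point energy above the reactant at its lowest located minimum at ωB97M-V/def2-TZVP//B3LYP-D3(BJ)/def2-SVP in the gas phase. Move on to enthalpy, and you have a barrier of 3.8 kcal/mol in enthalpy above the reactant at its lowest located minimum at ωB97M-V/def2-TZVP//B3LYP-D3(BJ)/def2-SVP in the gas phase. Next comes a barrier of 5.3 kcal/mol in free energy (harmonic, 1 atm) above the reactant at its lowest located minimum at ωB97M-V/def2-TZVP//B3LYP-D3(BJ)/def2-SVP in the gas phase. What about the soft vibrations? Treating low modes after Grimme places each vibration's entropy between that of a harmonic oscillator and that of a free rotor, closer to the rotor the softer the vibration, while zero-point energy and enthalpy stay harmonic. With that treatment the step shows a barrier of 5.0 kcal/mol in free energy (low modes after Grimme, 1 atm) above the reactant at its lowest located minimum at ωB97M-V/def2-TZVP//B3LYP-D3(BJ)/def2-SVP in the gas phase. Switch the standard state, and you have a barrier of 5.0 kcal/mol in free energy (low modes after Grimme, 1 M) above the reactant at its lowest located minimum at ωB97M-V/def2-TZVP//B3LYP-D3(BJ)/def2-SVP in the gas phase. The harmonic treatment in that standard state gives a barrier of 5.3 kcal/mol in free energy (harmonic, 1 M) above the reactant at its lowest located minimum at ωB97M-V/def2-TZVP//B3LYP-D3(BJ)/def2-SVP in the gas phase.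

How large are these moves at the level used for the geometry? Going from electronic energy to electronic energy with zero-point energy at B3LYP-D3(BJ)/def2-SVP in the gas phase moves the barrier, counted from the reactant at its lowest located minimum, by 0.6 kcal/mol: the two values count as about the same. Then, going from electronic energy to enthalpy at B3LYP-D3(BJ)/def2-SVP in the gas phase lowers the barrier, counted from the reactant at its lowest located minimum, by 1.1 kcal/mol. Finally, going from electronic energy to free energy (low modes after Grimme, 1 M) at B3LYP-D3(BJ)/def2-SVP in the gas phase moves the barrier, counted from the reactant at its lowest located minimum, by 0.1 kcal/mol: the two values count as about the same.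

What happens if you keep the structures and change the method? With the saddle point and the minima on both sides kept as optimised at B3LYP-D3(BJ)/def2-SVP, the barrier in electronic energy above the reactant at its lowest located minimum in the gas phase comes to 6.3 kcal/mol at B3LYP-D3(BJ)/def2-SVP, 6.6 kcal/mol at M06-2X/6-31G(d), 7.4 kcal/mol at M06-2X/def2-TZVP, 6.3 kcal/mol at ωB97X-D/def2-SVP and 4.9 kcal/mol at ωB97M-V/def2-TZVP. How do two of these compare with the method of the geometry? Set against B3LYP-D3(BJ)/def2-SVP, M06-2X/6-31G(d)//B3LYP-D3(BJ)/def2-SVP moves the barrier, counted from the reactant at its lowest located minimum, by 0.3 kcal/mol: the two values count as about the same; both barriers are in electronic energy in the gas phase. Likewise, set against B3LYP-D3(BJ)/def2-SVP, ωB97X-D/def2-SVP//B3LYP-D3(BJ)/def2-SVP moves the barrier, counted from the reactant at its lowest located minimum, by 0.0 kcal/mol: the two values count as about the same; both barriers are in electronic energy in the gas phase.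

Now put a solvent around the molecule. At B3LYP-D3(BJ)/def2-SVP, in electronic energy, a conductor-like polarizable continuum model of acetonitrile in place of the gas phase moves the barrier, counted from the reactant at its lowest located minimum, by 0.9 kcal/mol: the two values count as about the same. Change the solvent, and at B3LYP-D3(BJ)/def2-SVP, in electronic energy, a conductor-like polarizable continuum model of toluene in place of the gas phase moves the barrier, counted from the reactant at its lowest located minimum, by 0.5 kcal/mol: the two values count as about the same. One further case remains. At B3LYP-D3(BJ)/def2-SVP, in electronic energy, the SMD (solvation model based on density) continuum model of toluene in place of the gas phase moves the barrier, counted from the reactant at its lowest located minimum, by 0.7 kcal/mol: the two values count as about the same.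

Where does the step lead? The ring closure has a reaction energy that comes to -46.6 kcal/mol in electronic energy between the minima at the two ends of the path at B3LYP-D3(BJ)/def2-SVP in the gas phase. It also has a reaction energy that comes to -54.0 kcal/mol in electronic energy between the minima at the two ends of the path at ωB97M-V/def2-TZVP//B3LYP-D3(BJ)/def2-SVP in the gas phase.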